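The forecaster pictured a ketene closing onto an aldehyde to give a four-membered lactone. What exactly is on the table? Partner A is `O=[C:8]=[CH:2]F`, which bears C2 and C8, and partner B is `[O:6]=[CH:3]CF`, which bears C3 and O6. The drawn product holds a four-membered ring. Two bonds must form, C2-C3 and C8-O6. Three things then have to be known: how long each of these bonds is at the transition state, how high the climb to that point is, and what the transition state looks like. Where would somebody with only the structures put them?

The forecaster reasoned that O6 would be the nucleophilic end and that C8 would be strongly electrophilic. It expected C8-O6 to lead and to be well along at the transition state. Although C2 is the ketene's π-rich, nucleophilic carbon, the forecaster mistakenly thought that C2 and C3 would both start as electron-poor partners. C2-C3 should then lag and still be long at that point. The forecaster argued that the fluorine on C2 would make C8 more electrophilic and would slow the closing of C2-C3. It reasoned that the fluoromethyl group on C3 would lessen the nucleophilicity of O6 and would raise the barrier. The forecaster judged that a thermal closure of this kind without a catalyst would be demanding. The forecaster concluded that one advanced bond beside one incomplete bond would mean a central transition state.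

What does the optimised structure hold? It carries a single imaginary frequency of 351i cm-1. How many stages must be reckoned with? The path has a single stage. Which bond carries the motion over the saddle? Of the stretching of the two forming bonds in the imaginary mode, C8-O6 makes up 74%.

Now the lengths, one at a time. The optimised structure has C8-O6 measuring 1.85 Å at the transition state. The forecast of 1.85 Å for C8-O6 is exactly the calculated value and counts as a hit. For the carbon-carbon bond, the calculation arrives at C2-C3 measuring 2.38 Å. The forecast of 2.35 Å for C2-C3 is 0.03 Å shorter than the calculated value and counts as a hit. What do those distances have to reach? The product ring has C8-O6 measuring 1.38 Å at the product end of the path and C2-C3 measuring 1.54 Å.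

What does the climb cost? A figure means nothing until its convention is fixed, and here it is: energies are given in electronic energy at ωB97M-V/def2-TZVP//B3LYP-D3(BJ)/def2-SVP in the gas phase, unless something else is named, and a barrier is counted from the complex of the two partners. Starting from the separated molecules, the calculation arrives at a barrier of 8.7 kcal/mol in electronic energy above the separated molecules at B3LYP-D3(BJ)/def2-SVP in the gas phase. Counted from the complex, the climb comes out as a barrier of 17.9 kcal/mol in electronic energy above the complex of the two partners at ωB97M-V/def2-TZVP//B3LYP-D3(BJ)/def2-SVP in the gas phase. The blind forecast of 28.0 kcal/mol for the barrier in electronic energy above the complex of the two partners at ωB97M-V/def2-TZVP//B3LYP-D3(BJ)/def2-SVP in the gas phase lies 10.1 kcal/mol over the calculated value.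

What does each partner have to give up to reach the saddle geometry? The electronic distortion energy of partner B at B3LYP-D3(BJ)/def2-SVP in the gas phase, 4.0 kcal/mol, is smaller than that of partner A, 15.3 kcal/mol. And what acts between them once they are distorted? The calculation finds an electronic interaction energy of -10.5 kcal/mol between the two distorted partners at the transition state at B3LYP-D3(BJ)/def2-SVP in the gas phase. Past the saddle point comes a reaction energy of -40.2 kcal/mol in electronic energy between the minima at the two ends of the path at ωB97M-V/def2-TZVP//B3LYP-D3(BJ)/def2-SVP in the gas phase.

One question remains, and it needs a definition of its own. The bond orders are of Wiberg's kind, in the IAO basis and the charges are IAO charges, at B3LYP-D3(BJ)/def2-SVP. The two forming bonds carry a bond order of 0.37 for C8-O6 at the transition state and a bond order of 0.25 for C2-C3. The bonds already present in the partners carry a bond order of 1.38 for C2-C8 and a bond order of 1.50 for C3-O6. How far has each forming bond travelled from its start to its end? C8-O6 stands at 34% of its change in bond order, and C2-C3 stands at 25% of its change in bond order. On average the two forming bonds stand at 30% of their change in bond order. The blind forecast that the transition state would be central does not hold: the saddle point is early.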